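A: The forecaster could see the structures and the bonds that change, and it could see no number from the calculation. The drawing was this: `c1cccc(N2CC[N:3](Cc3c([nH]c4ccccc34)C#N)CC2)c1.[CH3:1][Br:4]>>c1ccc2c(c([nH]c2c1)C#N)C[N+:3]1([CH3:1])CCN(CC1)c1ccccc1.[Br-:4]`

B: What stands there in plain terms?

A: N3 is a nitrogen of the piperazine ring, and it carries a methylene group joined to the indole. The other ring nitrogen carries a phenyl group. C1 is the methyl carbon of the bromomethane, joined to Br4. N3-C1 forms and C1-Br4 breaks. The drawing shows a halide displacement at carbon by a tertiary amine.

B: What did the forecaster make of N3?

A: The forecaster judged N3 a fairly good nucleophile. It reasoned that the lone pair on N3 would stay on that atom, whereas the lone pair of the other ring nitrogen would be shared with the phenyl ring.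

B: And the rest of the substrate?

A: It expected the cyano-bearing indole to withdraw a little density through the methylene group. It also thought the large framework and the dipole of the cyano group would stabilise the separating charges.

B: How did that become a height?

A: The forecaster reasoned that two neutral molecules would have to become a pair of charges. It added that joining two molecules should carry a further free-energy cost.

B: And the geometry?

A: The forecaster argued that bromide must be far enough out to give enough charge separation, so C1-Br4 should be strongly stretched. It expected N3-C1 to stay clearly longer than in the product. It thought a tertiary amine would attack somewhat earlier than ammonia.

B: Now the calculation. How large is the barrier?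

A: Gas-phase free energy (298 K, 1 atm, low modes after Grimme) is meant, counted from the separated molecules, if nothing else is said. Behind the energies and coordinates stands a neural network potential, OrbMol v2. The computation finds a 37.9 kcal/mol barrier. The blind guess of 25.0 kcal/mol for the barrier turned out 12.9 kcal/mol too low. A single starting conformer underlies the barrier.

B: What are the lengths of the bond that forms?

A: The optimised structures have an N3-C1 separation of 1.50 Å at the end of the path and N3-C1 at 1.95 Å in the transition state. The guess of 2.08 Å for N3-C1 turned out 0.13 Å too long.

B: How far have the two bonds changed at the transition state?

A: Wiberg bond orders and charges stem from GFN2-xTB. The computed structure has N3-C1 with a bond order of 0.39 in the transition state, beside C1-Br4 with a bond order of 0.55.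

B: And the lengths of the bond that breaks?

A: The two pictures show C1-Br4 measuring 1.94 Å at the reactant end of the path and C1-Br4 at 2.48 Å in the transition state. The guess of 2.46 Å for C1-Br4 was 0.02 Å too short. The potential stands in for ωB97M-V in def2-TZVPD.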